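`c1c[cH:7][c:2](C2CC2)[cH:10][c:8]1[O:11][CH2:6][CH:5]=[CH2:3]>>C1=C[CH:7]=[C:2](C2CC2)[C@@H:10]([CH2:3][CH:5]=[CH2:6])[C:8]1=[O:11]`

`Brc1ccc(-[c:7]2ccc[c:8]([O:11][CH2:6][CH:5]=[CH2:3])[cH:10]2)cc1>>Brc1ccc([C:7]2=CC=C[C:8](=[O:11])[C@@H:10]2[CH2:3][CH:5]=[CH2:6])cc1`

The two reactions shown share their class: either one, taken from left to right as drawn, is a Claisen-type [3,3]-sigmatropic rearrangement of an allyl vinyl or allyl aryl ether, sulfide or amine.

One group separates the two: the cyclopropyl member carries a cyclopropyl ring at the ring position where the 4-bromophenyl member carries a 4-bromophenyl ring. On the left-hand side of each reaction stands an allyl aryl ether: a benzene ring with O11 on C8, and on O11 the allyl chain of C6, C5 and C3, its double bond between C5 and C3. On the right-hand side stands a six-membered ring ketone with C8 as the carbonyl carbon; C10 there bears a hydrogen and the allyl chain, attached through C3, its double bond between C5 and C6. In both members C10-C3 forms and O11-C6 breaks. C8-O11 rises to a double bond, C6-C5 rises to a double bond, C5-C3 drops to a single bond, and C10-C8 drops to a single bond. In the cyclopropyl member C2-C10 drops to a single bond and C7-C2 rises to a double bond; in the 4-bromophenyl member C7-C10 drops to a single bond. The ring carbon holding the changed group has a different label in each member: C2 in the cyclopropyl member, C7 in the 4-bromophenyl member. On both sides that carbon is bonded to C10, which carries the new bond, and lies two ring bonds from C8. The group thus sits next to C10, on an atom whose bonds change.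

One definition serves both members: right-hand side less left-hand side, taken between the reactant and the product, each at its lowest located minimum; lower means further towards the negative; at 1.0 kcal/mol or less apart, two reaction energies are too close to call; the reaction energies compared are electronic ones, for the gas phase; structures are not part of the comparison: reactants and products are those optimised at B3LYP-D3(BJ)/def2-SVP for both levels.

At B3LYP-D3(BJ)/def2-SVP, 10.4 kcal/mol is computed as the reaction energy of the cyclopropyl member, 9.0 kcal/mol as that of the 4-bromophenyl member; the difference comes to 1.4 kcal/mol, and the lower value belongs to the 4-bromophenyl member.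

Taken at ωB97M-V/def2-TZVP, the reaction energy is 9.6 kcal/mol in the cyclopropyl member's case and 8.2 kcal/mol in the 4-bromophenyl member's, so that the 4-bromophenyl member lies 1.4 kcal/mol lower.

The difference, the 4-bromophenyl member's reaction energy less the cyclopropyl member's, is itself a reaction energy: that of a formal exchange, the 4-bromophenyl member's reaction run forwards and the cyclopropyl member's run backwards.

On going from B3LYP-D3(BJ)/def2-SVP to ωB97M-V/def2-TZVP the reaction energy of the cyclopropyl member shifts by -0.8 kcal/mol, the one of the 4-bromophenyl member by -0.8 kcal/mol: the difference stays at -1.4 kcal/mol, the same to the tenth.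

For this class the count runs over 1,459 pairs, which draw on 1,490 reactions: the median sizes are 1.1 kcal/mol for the shift of a reaction energy and 0.7 kcal/mol for the change of a difference; in eight pairs out of ten the change stays at 1.5 kcal/mol or less; a lower member is named at B3LYP-D3(BJ)/def2-SVP in 1,071 pairs; at ωB97M-V/def2-TZVP that member stays lower in 929, gives way in 1, and the call is too close in 141; this pair was itself counted.

If the pair is a new one of this class, estimate the difference at ωB97M-V/def2-TZVP by the one at B3LYP-D3(BJ)/def2-SVP; eight times out of ten the two lie within 1.5 kcal/mol; of the 1,071 ranked pairs the ranking survives in 929; for a single reaction energy the median shift is 1.1 kcal/mol, above the difference's 0.7 kcal/mol yet under two times that; the counts compare one setting with the other and give no verdict on either level.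

The rule holds exactly here: the difference is the same to the tenth at both settings; and the 4-bromophenyl member keeps the lower reaction energy from B3LYP-D3(BJ)/def2-SVP to ωB97M-V/def2-TZVP.

How often such an estimate holds was counted on some computed cases of the class; for further cases it may hold less often.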